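Start from the bonds of `C[O:1][C:9][CH2:3]c1ccc(F)cc1>>C[O:1]/[CH:9]=[CH:3]/c1ccc(F)cc1`: H3-C9 forms and H3-C3 breaks. The step drawn here, read from left to right, is a 1,2-shift of hydrogen in a singlet carbene. Reading the drawing: on the left, C9 has two bonds, one to O1 and one to C3, and O1 carries the methyl group. C3 carries the para-fluorophenyl ring, H3 and one further hydrogen. On the right, C9 holds the former H3 and C3-C9 rises to a double bond.

Open points for my later self: how high is the saddle point above the carbene? Which number do I mean when I write "the barrier"? How far does that number move when the kind of energy changes, and how far when the level changes on the same geometries?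

Convention, stated once: unless something else is named, an energy here is an electronic energy at ωB97M-V/def2-TZVP on geometries from B3LYP-D3(BJ)/def2-SVP in the gas phase, and a barrier is counted from the minimum at the reactant end of the path. On that footing the calculation finds a barrier in electronic energy above the minimum at the reactant end of the path at ωB97M-V/def2-TZVP//B3LYP-D3(BJ)/def2-SVP in the gas phase that comes to 20.0 kcal/mol.

Now through the kinds of energy, one at a time, starting from that bare number. Zero-point energy comes in next, and the step shows a barrier in electronic energy with zero-point energy above the minimum at the reactant end of the path at ωB97M-V/def2-TZVP//B3LYP-D3(BJ)/def2-SVP in the gas phase that comes to 18.1 kcal/mol. Enthalpy is the next stop, with a barrier in enthalpy above the minimum at the reactant end of the path at ωB97M-V/def2-TZVP//B3LYP-D3(BJ)/def2-SVP in the gas phase that comes to 17.8 kcal/mol.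

Next comes the quantity that enters the rate of a step: the cost of reaching the saddle point with heat and entropy terms counted in.

With harmonic vibrations the step has a barrier in free energy (harmonic, 1 atm) above the minimum at the reactant end of the path at ωB97M-V/def2-TZVP//B3LYP-D3(BJ)/def2-SVP in the gas phase that comes to 19.1 kcal/mol. As a shift, going from electronic energy to free energy (harmonic, 1 atm) at B3LYP-D3(BJ)/def2-SVP in the gas phase moves the barrier, counted from the minimum at the reactant end of the path, by 0.9 kcal/mol, which counts as about the same. The low modes get their own treatment in the next number, a barrier in free energy (low modes after Grimme, 1 atm) above the minimum at the reactant end of the path at ωB97M-V/def2-TZVP//B3LYP-D3(BJ)/def2-SVP in the gas phase that comes to 18.6 kcal/mol. As a shift again, going from electronic energy to free energy (low modes after Grimme, 1 atm) at B3LYP-D3(BJ)/def2-SVP in the gas phase lowers the barrier, counted from the minimum at the reactant end of the path, by 1.4 kcal/mol.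

The standard state is the remaining switch. Harmonic once more, the step has a barrier in free energy (harmonic, 1 M) above the minimum at the reactant end of the path at ωB97M-V/def2-TZVP//B3LYP-D3(BJ)/def2-SVP in the gas phase that comes to 19.1 kcal/mol. With the low modes after Grimme, it has a barrier in free energy (low modes after Grimme, 1 M) above the minimum at the reactant end of the path at ωB97M-V/def2-TZVP//B3LYP-D3(BJ)/def2-SVP in the gas phase that comes to 18.6 kcal/mol.

Same structures, other levels now. On the geometries optimised at B3LYP-D3(BJ)/def2-SVP, the saddle point's and those of the minima on both sides, the barrier in electronic energy above the minimum at the reactant end of the path in the gas phase comes to 18.1 kcal/mol at B3LYP-D3(BJ)/def2-SVP, 20.4 kcal/mol at M06-2X/6-31G(d), 18.6 kcal/mol at ωB97X-D/def2-SVP and 20.0 kcal/mol at ωB97M-V/def2-TZVP. Taking the geometry's own level as the reference, going from B3LYP-D3(BJ)/def2-SVP to M06-2X/6-31G(d)//B3LYP-D3(BJ)/def2-SVP, in electronic energy in the gas phase, raises the barrier, counted from the minimum at the reactant end of the path, by 2.3 kcal/mol. For the other functional on the small basis, going from B3LYP-D3(BJ)/def2-SVP to ωB97X-D/def2-SVP//B3LYP-D3(BJ)/def2-SVP, in electronic energy in the gas phase, moves the barrier, counted from the minimum at the reactant end of the path, by 0.5 kcal/mol, which counts as about the same.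

Where does the step lead? The step has a -55.0 kcal/mol reaction energy in electronic energy between the minima at the two ends of the path at B3LYP-D3(BJ)/def2-SVP in the gas phase. The path ends with a -49.4 kcal/mol reaction energy in electronic energy between the minima at the two ends of the path at ωB97M-V/def2-TZVP//B3LYP-D3(BJ)/def2-SVP in the gas phase.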